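In `CC(C)C[C@@H:3]1[C:8](C)=[CH:2][C:6]1=O>>CC(C)C/[CH:3]=[C:8](/C)[CH:2]=[C:6]=O`, no new pair of atoms is joined, and the whole change lies among the four ring carbons. C6-C3 breaks, which opens the ring. C6-C2 rises to a double bond, C8-C3 rises to a double bond, and C2-C8 drops to a single bond. The drawn reactant is a four-membered ring of C3, C8, C2 and C6. C3 carries a hydrogen and the isobutyl group, C8 carries the methyl group, C2 carries a hydrogen, and C6 is the carbonyl carbon. In the drawn product the four carbons form an open chain: C6 has double bonds to C2 and to its oxygen, and C3 has a double bond to C8. As drawn, from left to right, this step is an electrocyclic ring opening of a cyclobutenone to a vinylketene. The saddle point and the minima on both sides were optimised at B3LYP-D3(BJ)/def2-SVP, and every other level named here is a single point on those structures. How high is the barrier to this reorganisation? How do the two sides stand against each other in energy? And how far do these numbers differ from level to level?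

Barriers are counted from the reactant at its lowest located minimum; unless something else is named they are given in electronic energy, in the gas phase, at B3LYP-D3(BJ)/def2-SVP. For the geometry's own level, the step carries a barrier of 29.1 kcal/mol in electronic energy above the reactant at its lowest located minimum at B3LYP-D3(BJ)/def2-SVP in the gas phase. Its two sides are related by a reaction energy in electronic energy between the separate, relaxed molecules of the two sides at B3LYP-D3(BJ)/def2-SVP in the gas phase that comes to -2.0 kcal/mol.

The first of the other levels keeps the basis set of the geometry and omits the dispersion term. The step there carries a barrier of 29.8 kcal/mol in electronic energy above the reactant at its lowest located minimum at B3LYP/def2-SVP//B3LYP-D3(BJ)/def2-SVP in the gas phase. For the two sides, the calculation has a reaction energy in electronic energy between the separate, relaxed molecules of the two sides at B3LYP/def2-SVP//B3LYP-D3(BJ)/def2-SVP in the gas phase that comes to -1.8 kcal/mol. At B3LYP-D3(BJ)/def2-SVP, in electronic energy, the D3(BJ) dispersion term moves the barrier, counted from the reactant at its lowest located minimum, by 0.7 kcal/mol, which counts as about the same.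

The next level restores the dispersion term and takes another basis set. On the same structures, the step carries a barrier of 28.9 kcal/mol in electronic energy above the reactant at its lowest located minimum at B3LYP-D3(BJ)/6-31G(d)//B3LYP-D3(BJ)/def2-SVP in the gas phase. Its two sides are related by a reaction energy in electronic energy between the separate, relaxed molecules of the two sides at B3LYP-D3(BJ)/6-31G(d)//B3LYP-D3(BJ)/def2-SVP in the gas phase that comes to -1.1 kcal/mol. Set against B3LYP-D3(BJ)/def2-SVP, B3LYP-D3(BJ)/6-31G(d)//B3LYP-D3(BJ)/def2-SVP moves the barrier, counted from the reactant at its lowest located minimum, by 0.2 kcal/mol, which counts as about the same, both in electronic energy in the gas phase.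

The dispersion term is then omitted on that same basis set. This gives a barrier of 29.6 kcal/mol in electronic energy above the reactant at its lowest located minimum at B3LYP/6-31G(d)//B3LYP-D3(BJ)/def2-SVP in the gas phase. The two sides come out with a reaction energy in electronic energy between the separate, relaxed molecules of the two sides at B3LYP/6-31G(d)//B3LYP-D3(BJ)/def2-SVP in the gas phase that comes to -0.8 kcal/mol. Set against B3LYP-D3(BJ)/def2-SVP, B3LYP/6-31G(d)//B3LYP-D3(BJ)/def2-SVP moves the barrier, counted from the reactant at its lowest located minimum, by 0.5 kcal/mol, which counts as about the same, both in electronic energy in the gas phase.

The series closes with PBE0-D3(BJ)/def2-TZVP, which brings another functional and another basis set. The step here carries a barrier of 29.6 kcal/mol in electronic energy above the reactant at its lowest located minimum at PBE0-D3(BJ)/def2-TZVP//B3LYP-D3(BJ)/def2-SVP in the gas phase. For its two sides, the calculation has a reaction energy in electronic energy between the separate, relaxed molecules of the two sides at PBE0-D3(BJ)/def2-TZVP//B3LYP-D3(BJ)/def2-SVP in the gas phase that comes to -0.1 kcal/mol. Set against B3LYP-D3(BJ)/def2-SVP, PBE0-D3(BJ)/def2-TZVP//B3LYP-D3(BJ)/def2-SVP moves the barrier, counted from the reactant at its lowest located minimum, by 0.5 kcal/mol, which counts as about the same, both in electronic energy in the gas phase.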